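Which bonds have to be made in `[F:4][C:3][F:7].CC(C)(C1OCCO1)[C:9]#[CH:8]>>CC(C)(C1OCCO1)[C:9]1=[CH:8][C@:3]1([F:4])[F:7]`, and how high is the barrier of that step?

C3-C8 and C3-C9 are the two bonds to be made, and the drawing has none that breaks. The step drawn here, read from left to right, is an addition of a singlet carbene to an alkyne (a cyclopropene forms). The carbene is `[F:4][C:3][F:7]`: its C3 carries two fluorine atoms, F4 and F7, has no further bond and bears no formal charge. The alkyne is `[CH:8]#[C:9]C(C)(C)C1OCCO1`. Its triple bond joins C8 and C9 and stands at the end of the chain, where C8 carries one hydrogen. C9 carries a quaternary carbon with two methyl groups, and the fourth bond of that carbon goes to the acetal carbon of a five-membered ring with two oxygen atoms. C3 is the one atom that meets both ends of the triple bond. In the product `CC(C)([C:9]1=[CH:8][C:3]1([F:4])[F:7])C1OCCO1`, C3, C8 and C9 make a three-membered ring, with C8-C9 now a double bond; C3 bears both fluorines, C8 its hydrogen and C9 the quaternary carbon.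

One level throughout, B3LYP-D3(BJ)/def2-SVP, gas phase, geometries and harmonic frequencies included; in this class two molecules meet at the saddle point; each barrier is taken from the separated molecules. Zero-point energy is what a molecule's vibrations keep at absolute zero; a barrier takes in its change from starting point to saddle point. For this step the calculation gives 5.3 kcal/mol in electronic energy and 5.9 kcal/mol with zero-point energy: its correction is +0.6 kcal/mol. +0.8 kcal/mol is the median correction over 94 of the class's steps, and +0.6 kcal/mol to +0.9 kcal/mol holds four in five of them; the step told here lies at the lower end of that range. An estimate for a further step of the class: its electronic barrier and 0.8 kcal/mol on top, give or take 0.2 kcal/mol; at least four counted steps in five bear that out. For this step the sum is 6.1 kcal/mol, the computed barrier 5.9 kcal/mol: a gap of 0.2 kcal/mol, inside the margin.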